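Two bonds have to be made in `C/[N+:8]([CH2-:5])=[CH:4]/C.COC[N:2]=[CH2:3]>>COC[N:2]1[CH2:5][N:8](C)[C@@H:4](C)[CH2:3]1`, C4-C3 and C5-N2. The double bonds C4-N8 and C3-N2 each drop to a single bond. The step drawn here, read from left to right, is a 1,3-dipolar cycloaddition of an azomethine ylide to an imine.

The dipole is `C/[N+:8]([CH2-:5])=[CH:4]/C`. Its middle atom N8 carries a methyl group and the formal positive charge; it is joined by a double bond to C4, which bears a methyl group, and by a single bond to C5, a methylene carbon with the formal negative charge. The partner is the imine `COC[N:2]=[CH2:3]`, in which C3 is a methylene end doubly bonded to N2, and N2 carries the methoxymethyl group. Joining C4 to C3 and C5 to N2 closes a ring through N8. The product `COC[N:2]1[CH2:5][N:8](C)[C@@H:4](C)[CH2:3]1` has a five-membered ring with two nitrogen atoms in it, and the ring carbon bearing the methyl group is a stereocentre. Each substituent stays in place: a methyl group on N8, a methyl group on C4, the methoxymethyl group on N2. The transition state discussed is exo, with the methoxymethyl group on N2 pointing away from N8.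

What the drawing leaves open is where on the path the transition state lies, how high it stands, and how far the forming bonds have come there. The setting, unless another is named: electronic energy, B3LYP-D3(BJ)/def2-SVP, the gas phase, with a barrier measured from the complex of the two partners. Bond orders are Wiberg bond orders in the IAO basis.

The atoms to watch along the way are C4 with C3 and C5 with N2. 2% of the way along the stretch of the path in which the bonds change, the electronic energy at B3LYP-D3(BJ)/def2-SVP in the gas phase lies 0.8 kcal/mol above the complex of the two partners; C4-C3 measures 2.60 Å (bond order 0.14), C5-N2 measures 2.85 Å (0.09). The path runs in one stage.

Where does the transition state lie? The transition state comes at 30% of the stretch of the path in which the bonds change.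

How high does it stand? The calculation gives a barrier that comes to 2.8 kcal/mol in electronic energy above the complex of the two partners at B3LYP-D3(BJ)/def2-SVP in the gas phase. Beside it stands a barrier that comes to 4.0 kcal/mol in electronic energy above the complex of the two partners at ωB97M-V/def2-TZVP//B3LYP-D3(BJ)/def2-SVP in the gas phase.

How far have the two forming bonds come at the transition state? The two forming bonds have made 25% of their change in bond order at the transition state, on average: by that measure (under 40% early, over 60% late) it is early; where it lies on the way, in per cent of the stretch, is another measure.

Then the same two pairs of atoms come up again: C4 with C3, C5 with N2. 77% of the way along the stretch of the path in which the bonds change, the electronic energy at B3LYP-D3(BJ)/def2-SVP in the gas phase lies 22.5 kcal/mol below the complex of the two partners; C4-C3 measures 1.61 Å (bond order 0.93), C5-N2 measures 1.96 Å (0.71). The point at 77% of that stretch is not the path's end: its energy stands 31.1 kcal/mol above the minimum at the product end of the path. The calculation gives a reaction energy of -53.6 kcal/mol in electronic energy between the minima at the two ends of the path at B3LYP-D3(BJ)/def2-SVP in the gas phase.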